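`N[C:6](=[C:9](O)O)/[CH:8]=[CH:7]/N`

Bonds to make and break at C6, C7, C8 and C9, starting from the drawing: `N[C:6](=[C:9](O)O)/[CH:8]=[CH:7]/N>>N[C:6]1=[CH:8][C@@H:7](N)[C:9]1(O)O`. In this step, as in every member of its class, a carbon-carbon bond forms, a carbon-carbon single bond becomes a double bond and two carbon-carbon double bonds become single bonds; the members are steps that start from one molecule, all from a public data set and recomputed here. The sorting looks at the changing bonds and at which of them share an atom, at nothing beyond in the molecule; the members hold up to 10 non-hydrogen atoms. Now the molecules themselves. The reactant is an open chain of four carbons running C9, C6, C8, C7, with double bonds at C9-C6 and C8-C7 and a single bond at C6-C8: a diene. C9, at one chain end, carries two hydroxyl groups and no hydrogen. C6 carries an amino group and no hydrogen. C8 carries one hydrogen. C7, at the other chain end, carries one hydrogen and an amino group, and that amino group is drawn trans to C6 across the C8-C7 double bond. The new bond C9-C7 joins the two chain ends. C9-C6 drops to a single bond, C8-C7 drops to a single bond, and C6-C8 rises to a double bond. At the saddle point the reacting atoms form a ring of four atoms. The product is a four-membered carbon ring whose one double bond is C6-C8, with the amino group on C6 and the hydrogen on C8 at its two ends. C9 is now a saturated ring carbon bearing both hydroxyl groups, and C7 is a stereocentre, drawn as a single configuration, bearing its amino group and hydrogen. Both barriers are electronic energies in the gas phase, counted from the minimum at the reactant end of the path, on geometries from B3LYP-D3(BJ)/def2-SVP. This step's barrier is 39.3 kcal/mol at M06-2X/def2-TZVP and 38.1 kcal/mol at ωB97M-V/def2-TZVP: it moves by -1.2 kcal/mol. Over 388 steps of the class, computed alike, that change has a median of -1.5 kcal/mol; its middle eight tenths run from -1.9 kcal/mol to -1.1 kcal/mol: this step lies inside that span. The barrier at ωB97M-V/def2-TZVP of a next step computed alike is estimated by its barrier at M06-2X/def2-TZVP with the class's median added, give or take 0.4 kcal/mol: the sum lay that near in eight of ten or more of the steps counted. This step's own barriers, 39.3 kcal/mol at M06-2X/def2-TZVP and 38.1 kcal/mol at ωB97M-V/def2-TZVP, differ by 1.2 kcal/mol; once the median is added the distance is 0.3 kcal/mol (the sum: 37.8 kcal/mol): within the allowance. This step is one of the 388 steps counted.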